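`[CH2:2]=[S+:5][O-:7].O=C/[CH:3]=[CH:8]/c1ccco1`

Two new bonds, C2-C3 and O7-C8, have to be made, and none has to be broken outright, in the reaction `[CH2:2]=[S+:5][O-:7].O=C/[CH:3]=[CH:8]/c1ccco1>>O=C[C@H:3]1[CH2:2][S:5][O:7][C@@H:8]1c1ccco1`. As drawn, from left to right, this step is a 1,3-dipolar cycloaddition of a sulfine (a thiocarbonyl oxide) to an alkene. The sulfine `[CH2:2]=[S+:5][O-:7]` is a chain of three atoms: the methylene carbon C2, the sulfur S5 with a formal positive charge, and the oxygen O7 with a formal negative charge. The alkene `O=C/[CH:3]=[CH:8]/c1ccco1` carries a formyl group on C3 and a furyl group on C8. C2-S5 drops to a single bond, and C3-C8 drops to a single bond. The product `O=C[C@H:3]1[CH2:2][S:5][O:7][C@@H:8]1c1ccco1` is a neutral five-membered ring with the atom sequence C3, C2, S5, O7, C8, and C3 and C8 are its two stereocentres. At the saddle point the reacting atoms form a ring of five atoms; the arrangement there is exo, with formyl as the reference group, and s-trans. The geometries are those optimised in the gas phase, and a solvent model enters by single-point energies on them; all barriers rest on electronic energies from B3LYP-D3(BJ)/def2-SVP; every barrier is taken from the separated molecules. From the gas phase to a conductor-like polarizable continuum model of toluene this step's barrier goes from 8.6 kcal/mol to 9.8 kcal/mol: a change of +1.2 kcal/mol. Taking the 492 counted steps of the class together, the barrier shifts by a median of +1.3 kcal/mol, in eight of ten steps by +0.7 kcal/mol to +1.9 kcal/mol; this step, itself counted, lies within that span. Turning to a further step of this class, the barrier in the gas phase plus 1.3 kcal/mol serves as the estimate of the one in the conductor-like model of toluene; the margin that goes with the estimate is 0.6 kcal/mol, the farthest that the span runs from its median; the margin is on the shift alone, not on how true the continuum model is. On the present step 8.6 kcal/mol plus 1.3 kcal/mol comes out at 9.9 kcal/mol, while the conductor-like model of toluene gives 9.8 kcal/mol; the two lie 0.1 kcal/mol apart, inside the margin; the barrier in the gas phase, left as it is, lies 1.2 kcal/mol from the value computed in the conductor-like model of toluene. A basis as small as def2-SVP describes oxidised sulfur poorly. B3LYP-D3(BJ)/def2-SVP puts this step's gas-phase barrier too low: on the same geometries ωB97M-V/def2-TZVP gives 19.5 kcal/mol.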